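What is drawn comes before any number: `CC/[CH:6]=[N+:5](/C)[O-:1].C[C:4](C)=[CH:8]C(F)F>>CC[C@@H:6]1[N:5](C)[O:1][C:4](C)(C)[C@H:8]1C(F)F`. C6 carries an ethyl group and a hydrogen and is double-bonded to N5. N5 holds the positive charge and carries a methyl group and O1, which holds the negative charge. In the other molecule, C4 carries two methyl groups, and its double-bond partner C8 carries a hydrogen and the difluoromethyl group. The step drawn here, read from left to right, is a 1,3-dipolar cycloaddition of a nitrone to an alkene.

What must change to reach the product? C6-C8 forms, and O1-C4 forms. C6-N5 drops to a single bond, and C8-C4 drops to a single bond. The product `CC[C@H:6]1[C@H:8](C(F)F)[C:4](C)(C)[O:1][N:5]1C` is a ring of five atoms: C6, N5, O1, C4 and C8.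

What has to be known next is the height of the saddle point between these two ends, and whose height it is. This saddle point has the endo shape. It and the minima on both sides were optimised at B3LYP-D3(BJ)/def2-SVP in the gas phase, and every other level here is a single point on those structures. How much of this one barrier is tied to the level named with it? How far apart do the values stand? Unless something else is named, barriers are counted from the separated molecules and given in electronic energy, in the gas phase, at B3LYP-D3(BJ)/def2-SVP. The calculation arrives at a barrier that comes to 4.9 kcal/mol above the separated molecules, in electronic energy at B3LYP-D3(BJ)/def2-SVP in the gas phase.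

What remains once the dispersion term is dropped from the energy? That single point yields a barrier that comes to 15.4 kcal/mol above the separated molecules, in electronic energy at B3LYP/def2-SVP//B3LYP-D3(BJ)/def2-SVP in the gas phase.

What does a change of basis set do to this saddle point? One single point brings a barrier that comes to 5.0 kcal/mol above the separated molecules, in electronic energy at B3LYP-D3(BJ)/6-31G(d)//B3LYP-D3(BJ)/def2-SVP in the gas phase. A second one brings a barrier that comes to 12.4 kcal/mol above the separated molecules, in electronic energy at B3LYP-D3(BJ)/def2-TZVP//B3LYP-D3(BJ)/def2-SVP in the gas phase.

And what of the two levels built on other functionals? The first comes out with a barrier that comes to 6.5 kcal/mol above the separated molecules, in electronic energy at M06-2X/6-31G(d)//B3LYP-D3(BJ)/def2-SVP in the gas phase. The second comes out with a barrier that comes to 11.4 kcal/mol above the separated molecules, in electronic energy at ωB97X-D/6-311+G(d,p)//B3LYP-D3(BJ)/def2-SVP in the gas phase.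

Now the far end of the path: what does the whole step release, level by level? The starting entry is a -31.2 kcal/mol reaction energy between the separate, relaxed molecules of the two sides, in electronic energy at B3LYP-D3(BJ)/def2-SVP in the gas phase. Next stands a -21.2 kcal/mol reaction energy between the separate, relaxed molecules of the two sides, in electronic energy at B3LYP/def2-SVP//B3LYP-D3(BJ)/def2-SVP in the gas phase. Then comes a -32.3 kcal/mol reaction energy between the separate, relaxed molecules of the two sides, in electronic energy at B3LYP-D3(BJ)/6-31G(d)//B3LYP-D3(BJ)/def2-SVP in the gas phase. After it stands a -21.8 kcal/mol reaction energy between the separate, relaxed molecules of the two sides, in electronic energy at B3LYP-D3(BJ)/def2-TZVP//B3LYP-D3(BJ)/def2-SVP in the gas phase. The next entry is a -41.7 kcal/mol reaction energy between the separate, relaxed molecules of the two sides, in electronic energy at M06-2X/6-31G(d)//B3LYP-D3(BJ)/def2-SVP in the gas phase. The closing entry is a -32.8 kcal/mol reaction energy between the separate, relaxed molecules of the two sides, in electronic energy at ωB97X-D/6-311+G(d,p)//B3LYP-D3(BJ)/def2-SVP in the gas phase.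

A sceptic still wants each barrier set against the one from the geometry's own level, in the same sequence. What is the size of each shift, and in which direction does it run?

The dispersion term comes up for inspection again. At B3LYP-D3(BJ)/def2-SVP, in electronic energy, the D3(BJ) dispersion term lowers the barrier, counted from the separated molecules, by 10.5 kcal/mol.

Then the two changes of basis set, taken one at a time. Going from B3LYP-D3(BJ)/def2-SVP to B3LYP-D3(BJ)/6-31G(d)//B3LYP-D3(BJ)/def2-SVP, in electronic energy in the gas phase, moves the barrier, counted from the separated molecules, by 0.1 kcal/mol: the two values count as about the same. For the second of them, going from B3LYP-D3(BJ)/def2-SVP to B3LYP-D3(BJ)/def2-TZVP//B3LYP-D3(BJ)/def2-SVP, in electronic energy in the gas phase, raises the barrier, counted from the separated molecules, by 7.5 kcal/mol.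

Two entries are still open. Going from B3LYP-D3(BJ)/def2-SVP to M06-2X/6-31G(d)//B3LYP-D3(BJ)/def2-SVP, in electronic energy in the gas phase, raises the barrier, counted from the separated molecules, by 1.6 kcal/mol. Lastly, going from B3LYP-D3(BJ)/def2-SVP to ωB97X-D/6-311+G(d,p)//B3LYP-D3(BJ)/def2-SVP, in electronic energy in the gas phase, raises the barrier, counted from the separated molecules, by 6.5 kcal/mol.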